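In `C[C:8]#[C:4]C.COc1ccc([S:5][OH:3])cc1>>COc1ccc([S@@:5](/[C:4](C)=[CH:8]/C)=[O:3])cc1`, one methyl group sits on each of the alkyne carbons C4 and C8, and the sulfur S5 carries an aryl ring and the oxygen O3, with H3 on that oxygen. As drawn, from left to right, this step is a syn addition of a sulfenic acid to an alkyne over five centres, giving the vinyl sulfoxide. On the left stand two molecules: `C[C:8]#[C:4]C`, a four-carbon alkyne with its triple bond between two methyl groups, and `COc1ccc([S:5][OH:3])cc1`, whose benzene ring has the sulfur on one carbon and a methoxy group on the carbon para to it. On the right stands one molecule, `C/[CH:8]=[C:4](\C)[S@@:5](=[O:3])c1ccc(OC)cc1`. Two bonds are new on the product side: C4-S5 joins the sulfur to one alkyne carbon, and C8-H3 puts the hydrogen on the other. One bond is gone, O3-H3: H3 passes from O3 to C8. C8-C4 is drawn triple on the left and double on the right. In the product, C4 carries S5 and its methyl group, while C8 carries the former H3 and its methyl group. The sulfur S5 carries the aryl ring, C4 and O3, with the sulfur-oxygen bond drawn double, and it is drawn as a stereocentre with a defined configuration. The energies are electronic, in the gas phase; only the level of the energy changes: the geometries are those of B3LYP-D3(BJ)/def2-SVP; by reaction energy is meant the difference between the separate, relaxed molecules of the two sides. This step's reaction energy is -22.7 kcal/mol at B3LYP-D3(BJ)/def2-SVP and -28.6 kcal/mol at B3LYP-D3(BJ)/def2-TZVP; that is a shift of -5.9 kcal/mol. Over 289 counted steps of this class, shifts run from -6.6 kcal/mol to -4.5 kcal/mol in eight cases of ten, with a median of -5.9 kcal/mol; this step is among those counted and lies inside that span. With a further step of this class in hand, the reaction energy at B3LYP-D3(BJ)/def2-TZVP is estimated as the one at B3LYP-D3(BJ)/def2-SVP less 5.9 kcal/mol, allowing 1.4 kcal/mol, as far as that span reaches from the median; what the margin covers is the shift's spread among the counted steps, not the error of either level. Worked on this step, -22.7 kcal/mol less 5.9 kcal/mol makes -28.6 kcal/mol: the value at B3LYP-D3(BJ)/def2-TZVP, to the tenth.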